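`C[Se@:4](=[O:1])[CH2:9][CH2:6]C1CCC1`

How high is the barrier of the step drawn below, what are the H6-C6 and H6-O1 distances at its transition state, and what does that transition state look like?

The forecaster could see the structures, the bonds that change, the level and the medium, and it could see no number of the calculation. The step as drawn is `C[Se@:4](=[O:1])[CH2:9][CH2:6]C1CCC1>>C[Se:4][OH:1].C1CC([CH:6]=[CH2:9])C1`. As drawn, from left to right, this step is a selenoxide syn elimination. In the reactant, Se4 carries a methyl group, O1 and the chain carbon C9. The neighbouring carbon C6 carries H6 and the cyclobutyl ring. H6-O1 forms, and H6-C6 and C9-Se4 break. C6-C9 rises to a double bond, Se4-O1 drops to a single bond, and the four-membered ring stands unchanged in the drawn product.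

The forecaster pictured a cyclic transition state, with O1 pulling H6 off C6 during the loss of the carbon-selenium bond. The forecaster reasoned that O1 would be strongly basic and that the carbon-selenium bond would be long and weak. It reasoned that an intramolecular step of this kind would need no external base. The forecaster thought the cyclobutyl group would donate some electron density and would stabilise partial positive character at C6 as H6 left, but it mistook the polarity, since losing H6 as a proton tends to make C6 more negative. The forecaster assumed that the large selenium centre would keep the cyclic geometry comfortable. The forecaster expected H6 to sit roughly midway between C6 and O1, with O1 a little nearer. It reasoned that the transfer to oxygen would be well along and that the carbon-selenium bond would stretch more slowly. The forecaster guessed a figure for the barrier and one for each of the two distances to H6. The forecaster concluded that the transition state would be central, with the carbon-selenium bond partly broken.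

Now to the calculation. The level is ωB97M-V/def2-TZVP//B3LYP-D3(BJ)/def2-SVP in the gas phase and the energies are given in electronic energy, unless something else is named; a barrier is counted from the minimum at the reactant end of the path. Across the whole step it has a -3.7 kcal/mol reaction energy in electronic energy between the minima at the two ends of the path at ωB97M-V/def2-TZVP//B3LYP-D3(BJ)/def2-SVP in the gas phase. For the climb to the saddle point, the calculation gives a barrier of 26.9 kcal/mol in electronic energy above the minimum at the reactant end of the path at ωB97M-V/def2-TZVP//B3LYP-D3(BJ)/def2-SVP in the gas phase. The blind forecast of 22.0 kcal/mol for the barrier in electronic energy above the minimum at the reactant end of the path at ωB97M-V/def2-TZVP//B3LYP-D3(BJ)/def2-SVP in the gas phase was 4.9 kcal/mol too low.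

Next comes the geometry around the moving hydrogen. On the carbon side, the path starts from an H6-C6 distance of 1.10 Å at the reactant end of the path, and next comes an H6-C6 distance of 1.31 Å at the transition state. The forecast of 1.35 Å for H6-C6 was 0.04 Å too long, which counts as a hit. On the oxygen side, the path has an H6-O1 distance of 0.98 Å at the product end of the path, set beside an H6-O1 distance of 1.31 Å at the transition state. The forecast of 1.30 Å for H6-O1 was 0.01 Å too short, which counts as a hit. For the bond that breaks at selenium, the computed path has a C9-Se4 distance of 2.01 Å at the reactant end of the path, set beside a C9-Se4 distance of 2.50 Å at the transition state.

The remaining question is how far each bond has come, and for that bond orders are Wiberg bond orders in the IAO basis and charges are IAO charges, at B3LYP-D3(BJ)/def2-SVP. The optimised structure has H6-O1 with a bond order of 0.39 at the transition state and H6-C6 with a bond order of 0.50. The bond order of H6-C6 at the transition state, 0.50, and that of C9-Se4, 0.45, are about the same. The bond between the two alkene carbons appears as C6-C9 with a bond order of 1.34 at the transition state. Charges on the two atoms of the selenium-oxygen unit come next: the path pairs Se4 with a charge of 1.08 e at the reactant end of the path with Se4 with a charge of 0.70 e at the transition state, and it pairs O1 with a charge of -0.88 e at the reactant end of the path with O1 with a charge of -0.72 e at the transition state. The path runs in one stage. Along the path H6-C6 and H6-O1 change together. The three forming and breaking bonds have made 47% of their change in bond order on average at the transition state. At the transition state, H6-O1, H6-C6 and C9-Se4 are about equally far along. The blind forecast that the transition state would be central holds: the transition state is central.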